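`c1coc([C@@H:6]([CH:9]=[CH2:5])[O:4][C:2]#[N:7])c1`

The bonds to account for are N7-C5, which forms, and O4-C6, which breaks, in `c1coc([C@@H:6]([CH:9]=[CH2:5])[O:4][C:2]#[N:7])c1>>c1coc(/[CH:6]=[CH:9]\[CH2:5][N:7]=[C:2]=[O:4])c1`. As drawn, from left to right, this step is a [3,3]-sigmatropic rearrangement of an allylic cyanate or thiocyanate to an isocyanate or isothiocyanate.

Take the reactant first, `[CH2:5]=[CH:9][C@@H:6]([O:4][C:2]#[N:7])c1ccco1`. The busy carbon is C6, a stereocentre as drawn, and it carries four things: one hydrogen, a furan ring, the vinyl group made of C9 and C5, and the oxygen O4. The furan is a five-membered ring with one oxygen in it, and it is joined to C6 through the ring carbon next to that oxygen. O4 links C6 to the cyano group, whose carbon is C2 and whose nitrogen is N7. C5 is the methylene end of the vinyl group, with two hydrogens and a double bond to C9, and C9 carries one hydrogen.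

Now the product, `[O:4]=[C:2]=[N:7][CH2:5]/[CH:9]=[CH:6]\c1ccco1`. C5 is still a methylene, bonded this time to C9 and to N7. N7 sits in the isocyanate group, with a double bond to C2, and C2 has a double bond to O4. C6 keeps its hydrogen and its furan ring and has a double bond to C9, drawn with the furan ring and C5 on the same side of that double bond. C6 is no longer a stereocentre. The furan ring is the same on both sides of the arrow.

Going through the bonds one at a time, N7-C5 is the new bond, joining the nitrogen of the cyano group to the methylene end of the vinyl group. O4-C6 is lost, which takes the oxygen off the carbon bearing the furan ring. C2-O4 rises to a double bond. C6-C9 rises to a double bond. C9-C5 drops to a single bond. N7-C2 drops from a triple bond to a double bond. That makes one bond formed, one broken and four changing order.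

The reacting atoms are O4, C2, N7, C5, C9 and C6, and at the saddle point they form a ring of six atoms. Of these six, only C6 bears a group other than hydrogen, and that group is the furan ring.

At B3LYP-D3(BJ)/def2-SVP in the gas phase: electronic energies, counted from the minimum at the reactant end of the path; a bond's progress is the share made of its change in Wiberg bond order between the path's two ends. 7.3 kcal/mol up to the saddle point, -38.2 kcal/mol from end to end of the path. At the saddle point N7-C5 measures 2.77 Å (bond order 0.09) and O4-C6 measures 2.01 Å (bond order 0.34). On the mean the two forming and breaking bonds have come 33% of their way at the saddle point; the 162 steps of its class computed alike show a median of 38%, eight of ten between 34% and 41%: this step lies at the lower edge of that span, within a point of its end. These steps split at their median reaction energy, -29.8 kcal/mol: the more downhill half has its saddle points at a median of 36%, the other half at 40%: in this class the bonds have come less far at the saddle points of the more downhill steps; this step is of the more downhill half. Beside two other classes computed alike, from the most downhill on, each with its median reaction energy and the median of how far the bonds have come at its saddle points: a retro-Diels-Alder loss of dinitrogen from a 3,6-dihydropyridazine to a diene, 274 steps: -31.5 kcal/mol, 38%; this step's class, 162 steps: -29.8 kcal/mol, 38%; a [2+2] cycloreversion of a beta-lactone to a ketene and a carbonyl compound, 143 steps: +25.4 kcal/mol, 62%. Within 4 points of the median of this step's class: there lie eight of ten or more of its steps, and so much a next step of the class has to allow for; less far the more downhill that next step is. For steps of this kind the more reliable ωB97M-V/def2-TZVP puts the reaction energy about 6 kcal/mol higher than B3LYP-D3(BJ)/def2-SVP does, which would make it about -32 kcal/mol for this step. ωB97M-V/def2-TZVP also gives this step a barrier of 13.9 kcal/mol. At ωB97M-V/def2-TZVP the median reaction energy for this step's class would be about -24 kcal/mol in place of -29.8 kcal/mol.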